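How high is the barrier of this step, and how much does that number depend on the level of theory?

Good question, and we can take it slowly, beginning with the drawing: `Clc1cccc([N:9]=[N+:5]=[N-:3])c1.N#C[C:7](C#N)=[CH2:1]>>N#C[C:7]1(C#N)[N:9](c2cccc(Cl)c2)[N:5]=[N:3][CH2:1]1`. Look at what sits on each reacting atom. N9 carries a benzene ring with a chlorine atom at the meta position. N5 stands in the middle of the nitrogen chain with a formal positive charge, and N3 ends that chain with a formal negative charge. On the other partner, C7 bears two cyano groups, while C1 is a methylene end with two hydrogens and nothing else.

As drawn, from left to right, this step is a 1,3-dipolar cycloaddition of an azide to an alkene.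

Two bonds form, N9-C7 and N3-C1. C7-C1 drops to a single bond, and so does N9-N5. The product holds a ring of five atoms: C7, N9, N5, N3 and C1.

At the saddle point, the reacting atoms form a ring of five atoms. That saddle point and the minima on both sides were optimised at B3LYP-D3(BJ)/def2-SVP. Every other level you will meet here is a single point on those geometries. So your question becomes two. How far does the barrier shift when we change the level? And what barrier does each level give?

One convention before any number: the level is B3LYP-D3(BJ)/def2-SVP in the gas phase, the energies are given in electronic energy and a barrier is counted from the separated molecules, unless something else is named.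

Let us change the basis set alone to begin with: from B3LYP-D3(BJ)/def2-SVP to B3LYP-D3(BJ)/6-31G(d)//B3LYP-D3(BJ)/def2-SVP the barrier, counted from the separated molecules, falls by 1.6 kcal/mol; both barriers are in electronic energy in the gas phase. Now a different functional enters on that same basis set, and from B3LYP-D3(BJ)/def2-SVP to M06-2X/6-31G(d)//B3LYP-D3(BJ)/def2-SVP the barrier, counted from the separated molecules, rises by 4.4 kcal/mol; both barriers are in electronic energy in the gas phase. Keep that functional and change the basis set again: from B3LYP-D3(BJ)/def2-SVP to M06-2X/def2-TZVP//B3LYP-D3(BJ)/def2-SVP the barrier, counted from the separated molecules, rises by 9.1 kcal/mol; both barriers are in electronic energy in the gas phase. Two further levels share this new basis set. With the first of them, from B3LYP-D3(BJ)/def2-SVP to ωB97M-V/def2-TZVP//B3LYP-D3(BJ)/def2-SVP the barrier, counted from the separated molecules, rises by 7.0 kcal/mol; both barriers are in electronic energy in the gas phase. With the second, from B3LYP-D3(BJ)/def2-SVP to ωB97X-D/def2-TZVP//B3LYP-D3(BJ)/def2-SVP the barrier, counted from the separated molecules, rises by 8.3 kcal/mol; both barriers are in electronic energy in the gas phase.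

Now we can answer your question directly, taking the levels in that same order: with the saddle point and the minima on both sides kept as optimised at B3LYP-D3(BJ)/def2-SVP, the barrier in electronic energy above the separated molecules in the gas phase comes to 11.2 kcal/mol at B3LYP-D3(BJ)/def2-SVP, 9.6 kcal/mol at B3LYP-D3(BJ)/6-31G(d), 15.6 kcal/mol at M06-2X/6-31G(d), 20.3 kcal/mol at M06-2X/def2-TZVP, 18.2 kcal/mol at ωB97M-V/def2-TZVP and 19.5 kcal/mol at ωB97X-D/def2-TZVP.

You may also ask about the two ends of the step, the separate molecules on one side and the ring on the other. What energy lies between them at each level?

We start from the level of the geometries, where the calculation has a reaction energy of -16.1 kcal/mol in electronic energy between the separate, relaxed molecules of the two sides at B3LYP-D3(BJ)/def2-SVP in the gas phase. Beside it stands a reaction energy of -17.4 kcal/mol in electronic energy between the separate, relaxed molecules of the two sides at B3LYP-D3(BJ)/6-31G(d)//B3LYP-D3(BJ)/def2-SVP in the gas phase. The next two levels bring a reaction energy of -22.8 kcal/mol in electronic energy between the separate, relaxed molecules of the two sides at M06-2X/6-31G(d)//B3LYP-D3(BJ)/def2-SVP in the gas phase and a reaction energy of -16.3 kcal/mol in electronic energy between the separate, relaxed molecules of the two sides at M06-2X/def2-TZVP//B3LYP-D3(BJ)/def2-SVP in the gas phase. The remaining two bring a reaction energy of -20.0 kcal/mol in electronic energy between the separate, relaxed molecules of the two sides at ωB97M-V/def2-TZVP//B3LYP-D3(BJ)/def2-SVP in the gas phase and a reaction energy of -16.8 kcal/mol in electronic energy between the separate, relaxed molecules of the two sides at ωB97X-D/def2-TZVP//B3LYP-D3(BJ)/def2-SVP in the gas phase.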